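`C[N:4]([CH3:6])[CH:3](N)[NH:8]N`

Note to self, drawing first: C3 carries three nitrogens (N4, N8 and a plain amino group) plus a hydrogen, and N4 and N8 are the two that take part in `C[N:4]([CH3:6])[CH:3](N)[NH:8]N>>C/[N:4]=[CH:3]/N.N[NH:8][CH3:6]`. What changes in this step is this: a carbon-nitrogen bond forms, two carbon-nitrogen bonds break and a carbon-nitrogen single bond becomes a double bond; the class of this step holds steps that start from one molecule, taken from a public data set and computed anew, that share one pattern of such changes with it. Membership goes by the changing bonds and by which of them share an atom, not by what else the molecule bears; the largest member has 10 non-hydrogen atoms. The reactant is one open-chain molecule built around C3. N4 is a tertiary amine nitrogen: besides C3 it holds the methyl carbon C6 and a second methyl group with no label. N8 is the inner nitrogen of a hydrazine unit: besides C3 it holds one hydrogen and a terminal amino group. Now the changes, by label. C6-N4 breaks and C6-N8 forms, so the methyl group C6 changes nitrogen. C3-N8 breaks, which cuts the molecule in two, and C3-N4 rises to a double bond. At the saddle point C3, N4, C6 and N8 form a ring of four atoms. New in the products: a formamidine with the double bond between C3 and N4, where N4 now bears just the unlabelled methyl group, and methylhydrazine, where N8 now bears C6 in place of C3. One level throughout, B3LYP-D3(BJ)/def2-SVP, gas phase, geometries and harmonic frequencies included; in this class one molecule passes through the saddle point; each barrier is taken from the minimum at the reactant end of the path. A barrier with zero-point energy is the electronic barrier plus the change in the energy that vibrations retain at absolute zero. The electronic barrier of this step, 84.7 kcal/mol, becomes 81.1 kcal/mol with zero-point energy: the correction amounts to -3.6 kcal/mol. 156 steps counted for the class: a median correction of -2.5 kcal/mol, four in five between -3.6 kcal/mol and -1.6 kcal/mol; this step's correction lies at the lower end of that range. With only the electronic barrier of a further step in hand: take off 2.5 kcal/mol, keep 1.1 kcal/mol as margin; at least four of five counted steps lay inside. 84.7 kcal/mol less 2.5 kcal/mol leaves 82.2 kcal/mol; computed: 81.1 kcal/mol; the gap, 1.1 kcal/mol, lies inside the margin.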